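Bonds first. In `c1cc(-[c:2]2nc[cH:4][n:7][n:8]2)ccn1.c1coc([C:3]#[CH:9])n1>>c1cc(-[c:2]2nc[cH:4][c:3](-c3ncco3)[cH:9]2)ccn1.[N:7]#[N:8]` I have to make C2-C9 and C4-C3, and I have to break C2-N8 and N7-C4. I take the partners one by one. `c1cc(-[c:2]2nc[cH:4][n:7][n:8]2)ccn1` has a central ring of six atoms, three of them nitrogen. C2 carries the pyridine ring. C4 carries a hydrogen. C2 is bonded to N8, C4 is bonded to N7, and N7 and N8 are neighbours. The third nitrogen of that ring is bonded to C2 and stays in the ring. `[CH:9]#[C:3]c1ncco1` is the other partner. The triple bond runs between C3 and C9. C3 carries the five-membered ring. C9 is the terminal carbon and carries a hydrogen. So C9 has to bond to C2, and C3 has to bond to C4. N7 and N8 leave as `N#N`. That leaves `c1cc(-c2cc(-c3ncco3)ccn2)ccn1`, with a new ring of six atoms.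

As drawn, from left to right, this step is a Diels-Alder reaction of a triazine or pyridazine with an alkyne in which dinitrogen leaves in the same kinetic step. From the saddle point the path followed at this level leads down to the aromatic ring and dinitrogen and passes the bicyclic adduct's geometry without stopping at a minimum.

C2-C9, C4-C3, C2-N8 and N7-C4 are the bonds I watch. I fix two conventions now. The bond orders are of Wiberg's kind, in the IAO basis. What follows is electronic energy at B3LYP-D3(BJ)/def2-SVP in the gas phase wherever nothing else is named, with each barrier counted from the complex of the two partners.

How high is the saddle point? The calculation gives a 25.3 kcal/mol barrier at B3LYP-D3(BJ)/def2-SVP in the gas phase, in electronic energy, above the complex of the two partners. Beside it stands a 26.7 kcal/mol barrier at ωB97M-V/def2-TZVP//B3LYP-D3(BJ)/def2-SVP in the gas phase, in electronic energy, above the complex of the two partners.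

Where does the transition state lie? The transition state is reached at 16% of the stretch of the path in which the bonds change. How far have the four bonds moved there? At the transition state the four forming and breaking bonds stand, on average, at 21% of their change in bond order; under 40% counts as early and over 60% as late, so it is early; the per cent of the stretch measures something else, the place on the way.

Now the order of events. Do C2-C9 and C4-C3 change in one go, or one after the other? Along the path C4-C3 and C2-C9 change together. I take that and turn to the bonds that break. How does C2-N8 stand against C2-C9? Along the path C2-N8 lags behind C2-C9. And how does N7-C4 stand against C4-C3? Along the path N7-C4 lags behind C4-C3. The path runs in two stages through a single transition state, with no minimum between them.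

Now I walk the stretch. I watch C2-C9 and C4-C3 against C2-N8 and N7-C4. At 49% of the stretch of the path in which the bonds change the electronic energy at B3LYP-D3(BJ)/def2-SVP in the gas phase is 19.2 kcal/mol below the complex of the two partners, with C2-C9 at 1.53 Å (bond order 1.00), C4-C3 at 1.52 Å (0.99), C2-N8 at 1.59 Å (0.82), N7-C4 at 1.56 Å (0.87). I stay with C2-N8 and N7-C4, the two bonds I have to break. At 98% of that stretch the energy is -60.4 kcal/mol, with C2-C9 at 1.42 Å (bond order 1.32), C4-C3 at 1.42 Å (1.29), C2-N8 at 2.29 Å (0.09), N7-C4 at 2.28 Å (0.10).

From the point at 98% of that stretch the energy has 37.4 kcal/mol yet to fall to the minimum at the product end of the path. The step comes with a reaction energy of -97.8 kcal/mol at B3LYP-D3(BJ)/def2-SVP in the gas phase, in electronic energy, between the minima at the two ends of the path.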